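`N[CH2:7]O.C=[C:5](C)[C:1](C)=O`

H7-C5 and C7-C1 form, and C7-H7 and C1-C5 break, in this reaction: `N[CH2:7]O.C=[C:5](C)[C:1](C)=O>>C[C:1](=O)[C@H:7](N)O.C=[CH:5]C`. A carbon-carbon bond forms, a carbon-hydrogen bond forms, a carbon-carbon bond breaks and a carbon-hydrogen bond breaks: this step and the other members of its class, steps that start from two molecules, taken from a public data set and computed anew, share this pattern of bonds. The sorting looks at the changing bonds and at which of them share an atom, at nothing beyond in the molecules; the members hold up to 10 non-hydrogen atoms.

One partner is aminomethanol: its only carbon, C7, carries an amino group, a hydroxyl group and two hydrogens, and H7 is one of those two. The other partner is methyl isopropenyl ketone, five carbons in a branched chain. C1 is its carbonyl carbon, bearing the carbonyl oxygen and a methyl group, and it is bonded to C5. C5 is an alkene carbon, with a methyl group and a double bond to a methylene end. C7 trades H7 for C1, and C5 trades C1 for H7. At the saddle point, C7, H7, C5 and C1 make up a ring of four atoms. In the larger product, C7 carries an acetyl group alongside its amino group, its hydroxyl group and one hydrogen. C7 is a stereocentre there, drawn with one configuration. The other product is propene, where C5 bears the former H7, its methyl group and the double bond to the methylene end.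

Both barriers count from the separated molecules, at B3LYP-D3(BJ)/def2-SVP, with geometries and harmonic frequencies of that level, as ideal gases at 298.15 K and 1 atm each; in this class two molecules meet at the saddle point. From electronic to Gibbs free energy a barrier adds three changes: zero-point energy, thermal enthalpy, and entropy times minus the temperature. In electronic energy the barrier is 71.4 kcal/mol, in free energy 81.3 kcal/mol: this step's correction comes to +9.9 kcal/mol. At the saddle point the two partners travel and tumble as one body; the free motion that is lost shows in the entropy term, +12.6 kcal/mol by itself. Among 85 steps of this class the correction runs from +8.4 kcal/mol to +11.1 kcal/mol in four cases of five, with +9.8 kcal/mol as its median; the step told here lies inside that range. Adding 9.8 kcal/mol to the electronic barrier of each of these steps gave the one in free energy to within 1.4 kcal/mol in at least four cases in five: the margin to keep. Checked on this step itself: 81.2 kcal/mol from the rule, 81.3 kcal/mol from the calculation, a distance of 0.1 kcal/mol, inside the margin. On the same geometries the more reliable ωB97M-V/def2-TZVP gives this step an electronic barrier of 79.1 kcal/mol.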